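Let us begin with what the forecaster had on the board: the drawn structures, the bonds that change, the level, the medium and the question. The numbers of the calculation lay out of its sight, and so did every geometry along the path. The step as drawn is `N#CC[N:1]=[N+:9]=[N-:4].COC(=O)C1=CC(=O)[CH:5]=[CH:7]C1=O>>COC(=O)C1=CC(=O)[C@@H:5]2[N:4]=[N:9][N:1](CC#N)[C@@H:7]2C1=O`. As drawn, from left to right, this step is a 1,3-dipolar cycloaddition of an azide to an alkene. Partner A is `N#CC[N:1]=[N+:9]=[N-:4]`, which bears N1, N4 and N9, and partner B is `COC(=O)C1=CC(=O)[CH:5]=[CH:7]C1=O`, which bears C5 and C7.

We read the drawing slowly. On partner A, N1 carries the cyanomethyl group, N4 is the terminal nitrogen, and N9 stands between them. Partner B has a six-membered ring with two carbon-carbon double bonds. C5 and C7 each bear a hydrogen, a ring carbonyl group flanks that pair on either side, and the other double bond carries the ester group. Two bonds form, N1-C7 and N4-C5. C7-C5 drops to a single bond, and so does N1-N9. The new ring has five atoms, N1, N9, N4, C5 and C7, and it shares C7-C5 with the six-membered ring.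

Now we follow the forecaster from these structures alone. The forecaster reasoned that the flanking carbonyl groups would make the C5 and C7 double bond strongly electron poor. It judged that this should lower the barrier appreciably. The forecaster mistook N4 for the nucleophilic end, which in an azide is the substituted nitrogen, here N1, and thought that N4 should lead the attack. The ester group was thought to pull extra density out of the C7 side, and N4 should therefore prefer C5. The forecaster concluded that N4-C5 should be the shorter forming bond at the transition state, with N1-C7 lagging. The forecaster pictured bond formation well under way with the ring still far from closed, and it concluded that the transition state would sit at a central position between reactant and product.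

With that on the board, we turn to the calculated path. The path has a single stage. We take the bond at the substituted nitrogen and look at the optimised saddle point, which has N1-C7 measuring 2.05 Å at the transition state. The forecast of 2.35 Å for N1-C7 proved 0.30 Å too long. The bond at the terminal nitrogen comes next, with N4-C5 measuring 2.11 Å. The forecast of 2.05 Å for N4-C5 proved 0.06 Å too short, which counts as a hit. But the guess that N4-C5 would be the shorter forming bond does not hold: N1-C7 is slightly shorter. For scale, we write beside these the closed ring, with N1-C7 measuring 1.48 Å at the product end of the path and N4-C5 measuring 1.51 Å.

Lengths are one gauge of bonding, and we now add a second: charges are IAO charges and bond orders are Wiberg bond orders in the IAO basis, at B3LYP-D3(BJ)/def2-SVP. The bond order of N1-C7 at the transition state, 0.38, and that of N4-C5, 0.38, are about the same. Around them, the remaining bonds of the closing ring show a bond order of 1.39 for N1-N9 at the transition state, a bond order of 2.11 for N9-N4 and a bond order of 1.41 for C7-C5. Along the path N1-C7 and N4-C5 change together. How far along the path does that put the saddle point? The two forming bonds have made 40% of their change in bond order on average at the transition state. The blind forecast that the transition state would be central does not hold: this is an early transition state.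

Charge is the next thing to chalk up. Partner A has given up 0.03 e of charge at the transition state, and partner B has taken up 0.03 e of charge at the transition state. Atom by atom, N1 starts with -0.29 e on N1 at the reactant end of the path and stands at -0.17 e on N1 at the transition state. Across the forming ring, C5 starts with -0.15 e on C5 at the reactant end of the path and stands at -0.19 e on C5 at the transition state. The frontier orbitals belong on the board as well: the gap from the HOMO of partner A to the LUMO of partner B at B3LYP-D3(BJ)/def2-SVP, 4.0 eV, is smaller than the gap from the HOMO of partner B to the LUMO of partner A at B3LYP-D3(BJ)/def2-SVP, 6.0 eV.

Now we are ready for energies, and we fix the convention: unless something else is named, barriers are counted from the separated molecules and given in electronic energy, in the gas phase, at ωB97M-V/def2-TZVP//B3LYP-D3(BJ)/def2-SVP. The two partners must bend into their saddle-point shapes, and that has a price: the electronic distortion energy of partner B at B3LYP-D3(BJ)/def2-SVP in the gas phase, 7.9 kcal/mol, is smaller than that of partner A, 23.3 kcal/mol. The 23.3 kcal/mol of electronic energy to distort partner A, the 7.9 kcal/mol of electronic energy to distort partner B and the electronic interaction energy of -25.0 kcal/mol between them add up to the barrier of 6.2 kcal/mol in electronic energy above the separated molecules at B3LYP-D3(BJ)/def2-SVP in the gas phase. Let us wrap the pair in a continuum and see what moves. Going from the gas phase to the SMD (solvation model based on density) continuum model of acetonitrile at B3LYP-D3(BJ)/def2-SVP, in electronic energy, raises the barrier, counted from the separated molecules, by 1.2 kcal/mol. With the other model of that medium, going from the gas phase to a conductor-like polarizable continuum model of acetonitrile at B3LYP-D3(BJ)/def2-SVP, in electronic energy, raises the barrier, counted from the separated molecules, by 2.3 kcal/mol. For the step as a whole, the calculation has a reaction energy of -24.2 kcal/mol between the separate, relaxed molecules of the two sides, in electronic energy at ωB97M-V/def2-TZVP//B3LYP-D3(BJ)/def2-SVP in the gas phase.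

One question remains on the board: how high is the barrier, method by method? The barrier in electronic energy above the separated molecules in the gas phase, always with the saddle point and the minima on both sides as optimised at B3LYP-D3(BJ)/def2-SVP, comes to 6.2 kcal/mol at B3LYP-D3(BJ)/def2-SVP, 5.7 kcal/mol at B3LYP-D3(BJ)/6-31G(d), 10.0 kcal/mol at M06-2X/6-31G(d), 16.5 kcal/mol at ωB97X-D/def2-TZVP and 13.2 kcal/mol at ωB97M-V/def2-TZVP. The blind forecast of 17.0 kcal/mol for the barrier in electronic energy above the separated molecules at ωB97M-V/def2-TZVP//B3LYP-D3(BJ)/def2-SVP in the gas phase proved 3.8 kcal/mol too high.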